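`C[N+:8](C)([O-:2])[CH2:6]/[CH:9]=[CH:7]/c1ccc(C#N)cc1>>C[N:8](C)[O:2][C@@H:7](c1ccc(C#N)cc1)[CH:9]=[CH2:6]`

`C[N+:8](C)([O-:2])[CH2:6]/[CH:9]=[CH:7]/c1ccncc1>>C[N:8](C)[O:2][C@H:7](c1ccncc1)[CH:9]=[CH2:6]`

Taken from left to right as drawn, the one reaction is a [2,3]-Meisenheimer rearrangement of an allylic amine oxide and so is the other.

The 4-cyanophenyl member and the 4-pyridyl member share the same reacting part: a nitrogen, N8, carrying two methyl groups and the oxygen O2, with the carbon chain C6, C9, C7 attached to it through C6. On the left-hand side of each reaction stands the amine oxide. N8 bears a formal plus charge and O2 a formal minus charge, C6 is a methylene bound to N8, and a double bond joins C9 to C7. On the right-hand side stands a neutral molecule with O2 bound to C7 and with C6 as the methylene end of a vinyl group. In both reactions C7-O2 forms and C6-N8 breaks. C9-C6 rises to a double bond, and C7-C9 drops to a single bond.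

The one group that is changed is the ring on C7. The 4-cyanophenyl member has a benzene ring with a cyano group across the ring from C7. The 4-pyridyl member has a pyridine ring with its ring nitrogen in that same position. On both sides of each reaction, this ring stands directly on C7, an atom whose bonds change.

Either member's reaction energy is a difference between the reactant and the product, each at its lowest located minimum: right-hand side less left-hand side; the four numbers rest on the structures optimised at B3LYP-D3(BJ)/def2-SVP; lower means further towards the negative; at 1.0 kcal/mol or less apart, two reaction energies are too close to call; neither the kind of energy nor the medium changes: each number is an electronic reaction energy in the gas phase.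

The 4-cyanophenyl member has a reaction energy of -12.1 kcal/mol at B3LYP/def2-SVP, the 4-pyridyl member one of -14.0 kcal/mol: the 4-pyridyl member is lower in reaction energy by 1.9 kcal/mol.

For the reaction energy at B3LYP-D3(BJ)/def2-SVP the calculation returns -11.5 kcal/mol for the 4-cyanophenyl member and -12.8 kcal/mol for the 4-pyridyl member, so that the 4-pyridyl member lies 1.3 kcal/mol lower.

The difference, the 4-pyridyl member's reaction energy less the 4-cyanophenyl member's, is what a formal exchange would cost or give: the 4-pyridyl member's reaction forwards together with the 4-cyanophenyl member's backwards.

Between B3LYP/def2-SVP and B3LYP-D3(BJ)/def2-SVP the shifts in reaction energy are +0.6 kcal/mol for the 4-cyanophenyl member, +1.2 kcal/mol for the 4-pyridyl member; the difference was -1.9 kcal/mol and becomes -1.3 kcal/mol: a change of 0.6 kcal/mol.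

For this class the count runs over 40 pairs, which draw on 31 reactions: one reaction energy shifts by 1.2 kcal/mol and a pair's difference by 0.6 kcal/mol (median sizes); in eight pairs out of ten the difference changes by 1.2 kcal/mol at most; a lower member can be named at B3LYP/def2-SVP in 22 pairs: at B3LYP-D3(BJ)/def2-SVP the same member is lower in 18, the other in none, and the call is too close in 4; this pair is part of that count.

For one more pair from the class, take the difference as it stands at B3LYP/def2-SVP and use that value at B3LYP-D3(BJ)/def2-SVP: eight pairs out of ten stay within 1.2 kcal/mol; of the 22 ranked pairs the ranking survives in 18; single reaction energies are shifted at least twice as much, 1.2 kcal/mol against 0.6 kcal/mol in the median; the 1.2 kcal/mol reflects how the differences scatter, not how accurate either level is.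

Carried over unchanged, this pair's difference would be off by 0.6 kcal/mol, within the 1.2 kcal/mol allowed; the ranking is the same both times: the 4-pyridyl member lies lower at B3LYP/def2-SVP and at B3LYP-D3(BJ)/def2-SVP.

How often such an estimate holds was counted on some computed cases of the class; for further cases it may hold less often.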